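As drawn in `COC(=O)[C@@:11]12[CH:6]=[CH:8][C@@H:9]([C:10](=O)[O:1]1)[CH:3]=[C:2]2C(C)=O>>COC(=O)[c:11]1[cH:6][cH:8][cH:9][cH:3][c:2]1C(C)=O.O=[C:10]=[O:1]`, C11 carries a methyl ester group, its neighbour C2 carries an acetyl group, and C9 carries a hydrogen atom.

The step drawn here, read from left to right, is a retro-Diels-Alder loss of carbon dioxide from the bicyclic adduct of a 2-pyrone and an alkyne.

The reactant is a single bicyclic molecule with its bridgeheads at C11 and C9. Three bridges join these two carbons: C6 and C8, linked by a double bond; C2 and C3, also linked by a double bond; and C10 and O1, where C10 is a carbonyl carbon joined to O1 by a single bond. Any two of these bridges, with the bridgeheads, make up a six-membered ring. The product side holds two separate molecules: carbon dioxide, and a benzene ring with the ester and acetyl groups on the neighbouring ring carbons C11 and C2. Two bonds break. C9-C10 ties the carbonyl carbon to one bridgehead, and C11-O1 ties the oxygen to the other. No new bond joins two atoms that were unbonded in the reactant. The unit of C10, O1 and the carbonyl oxygen leaves as carbon dioxide, and in that molecule O1-C10 rises to a double bond. The six carbons C11, C6, C8, C9, C3 and C2 make up the benzene ring. In this ring C9-C8, C9-C3, C6-C11 and C11-C2, single bonds in the reactant, gain double-bond character, while C8-C6 and C3-C2, drawn double in the reactant, stand as ring bonds.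

The comparison is of electronic energies in the gas phase; a reaction energy is the difference between the separate, relaxed molecules of the two sides; the two levels differ in how the energy is computed, not in the structures: the geometries are those of B3LYP-D3(BJ)/def2-SVP.

The reaction energy of this step is -46.4 kcal/mol at M06-2X/def2-TZVP, -43.8 kcal/mol at ωB97M-V/def2-TZVP; that is a shift of +2.6 kcal/mol.

Within the class, over 367 counted steps, shifts run from +2.4 kcal/mol to +3.2 kcal/mol in eight cases of ten, with a median of +2.7 kcal/mol; this step, one of those counted, lies inside that span.

With a further step of this class in hand, its reaction energy at M06-2X/def2-TZVP plus 2.7 kcal/mol stands for the one at ωB97M-V/def2-TZVP; 0.5 kcal/mol is the margin, that span's farthest reach from its median; that margin is on the change of level alone.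

On this step: -46.4 kcal/mol plus 2.7 kcal/mol gives -43.7 kcal/mol, against -43.8 kcal/mol at ωB97M-V/def2-TZVP, a gap of 0.1 kcal/mol, inside the margin.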